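Two bonds have to be made in `COC(OC)[C:9](=[C:8]=[O:1])[C:10](C)=[O:4].C[C:6]#[CH:3]>>COC(OC)[c:9]1[c:8](=[O:1])[cH:3][c:6](C)[o:4][c:10]1C`: O4-C6 and C8-C3. Which atoms are these? O4 is the ketone oxygen on C10, C8 is the middle carbon of the ketene, with O1 on it, and C6 and C3 are the two alkyne carbons, C6 bearing the methyl group and C3 the hydrogen. Read around the product and the ring runs O4, C6, C3, C8, C9, C10: six atoms. Further bonds have to be rewritten as well. O4-C10 drops to a single bond, C9-C8 drops to a single bond, and C10-C9 rises to a double bond. The triple bond C6-C3 ends as a double bond. As drawn, from left to right, this step is a [4+2] cycloaddition of an alpha-oxoketene with an alkyne to a 4H-pyran-4-one.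

Before any number can be trusted, its origin has to be named. The saddle point and the minima on both sides were optimised at B3LYP-D3(BJ)/def2-SVP; each further level is a single point on those structures. How high does the saddle point stand, and how much of that figure belongs to the level? Barriers are counted from the separated molecules; unless something else is named they are given in electronic energy, in the gas phase, at B3LYP-D3(BJ)/def2-SVP. The geometry's own level gives a barrier of 13.7 kcal/mol in electronic energy above the separated molecules at B3LYP-D3(BJ)/def2-SVP in the gas phase.

Does that figure stay when the level changes? The first single point yields a barrier of 18.0 kcal/mol in electronic energy above the separated molecules at B3LYP/6-31G(d)//B3LYP-D3(BJ)/def2-SVP in the gas phase. Two levels then share a functional and differ in basis set. One of them returns a barrier of 20.6 kcal/mol in electronic energy above the separated molecules at M06-2X/6-311+G(d,p)//B3LYP-D3(BJ)/def2-SVP in the gas phase. The other returns a barrier of 22.1 kcal/mol in electronic energy above the separated molecules at M06-2X/def2-TZVP//B3LYP-D3(BJ)/def2-SVP in the gas phase. The level left to ask about supplies a barrier of 20.8 kcal/mol in electronic energy above the separated molecules at ωB97M-V/def2-TZVP//B3LYP-D3(BJ)/def2-SVP in the gas phase.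

And the two ends of the step: how far apart do they lie? In the calculation, the geometry's own level has a reaction energy of -65.2 kcal/mol in electronic energy between the separate, relaxed molecules of the two sides at B3LYP-D3(BJ)/def2-SVP in the gas phase. The single points, in the same order, bring a reaction energy of -60.0 kcal/mol in electronic energy between the separate, relaxed molecules of the two sides at B3LYP/6-31G(d)//B3LYP-D3(BJ)/def2-SVP in the gas phase and a reaction energy of -58.7 kcal/mol in electronic energy between the separate, relaxed molecules of the two sides at M06-2X/6-311+G(d,p)//B3LYP-D3(BJ)/def2-SVP in the gas phase. They close with a reaction energy of -58.5 kcal/mol in electronic energy between the separate, relaxed molecules of the two sides at M06-2X/def2-TZVP//B3LYP-D3(BJ)/def2-SVP in the gas phase and a reaction energy of -59.5 kcal/mol in electronic energy between the separate, relaxed molecules of the two sides at ωB97M-V/def2-TZVP//B3LYP-D3(BJ)/def2-SVP in the gas phase.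

How large is each shift of the barrier, measured from the level of the geometry? To begin with, going from B3LYP-D3(BJ)/def2-SVP to B3LYP/6-31G(d)//B3LYP-D3(BJ)/def2-SVP, in electronic energy in the gas phase, raises the barrier, counted from the separated molecules, by 4.3 kcal/mol. Next, going from B3LYP-D3(BJ)/def2-SVP to M06-2X/6-311+G(d,p)//B3LYP-D3(BJ)/def2-SVP, in electronic energy in the gas phase, raises the barrier, counted from the separated molecules, by 6.9 kcal/mol. With the second basis set, going from B3LYP-D3(BJ)/def2-SVP to M06-2X/def2-TZVP//B3LYP-D3(BJ)/def2-SVP, in electronic energy in the gas phase, raises the barrier, counted from the separated molecules, by 8.4 kcal/mol. Finally, going from B3LYP-D3(BJ)/def2-SVP to ωB97M-V/def2-TZVP//B3LYP-D3(BJ)/def2-SVP, in electronic energy in the gas phase, raises the barrier, counted from the separated molecules, by 7.0 kcal/mol.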